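The question is what the step `[CH3:4][OH:5].c1ccc(/[N:3]=[CH:9]/c2ccncc2)cc1>>[CH2:4]=[O:5].c1ccc([NH:3][CH2:9]c2ccncc2)cc1` does to its atoms, and where it stands in its class.

Methanol, `[CH3:4][OH:5]`, has C4 bonded to three hydrogens, H4 among them, and to O5, and O5 carries H5. The imine `[CH:9](=[N:3]\c1ccccc1)/c1ccncc1` has a double bond between N3 and C9. N3 bears a phenyl ring, and C9 bears one hydrogen and a pyridine ring, joined through the ring carbon opposite the ring nitrogen.

As drawn, from left to right, this step is an uncatalysed transfer of two hydrogens from an alcohol to an imine.

The right side holds two molecules. One is formaldehyde, `[CH2:4]=[O:5]`, built from C4, O5 and the two hydrogens that remain on C4. The other is the amine `c1ccc([NH:3][CH2:9]c2ccncc2)cc1`, which holds N3 and C9 with their rings, along with H5 and the former H4.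

H4 passes from C4 to C9: H4-C4 breaks and H4-C9 forms. H5 passes from O5 to N3: O5-H5 breaks and H5-N3 forms. The two new bonds to hydrogen end on the two atoms of the former imine double bond, and the two lost bonds to hydrogen start from the two atoms of the methanol carbon-oxygen bond.

C4-O5 rises to a double bond, and O5 ends with no hydrogen on it. C9-N3 drops to a single bond. On the product side, C9 is a methylene carbon joined to the pyridine ring and to N3, and it bears the former H4 beside its own hydrogen. N3 bears the former H5, the phenyl ring and C9.

Both levels are run on one set of geometries, from B3LYP-D3(BJ)/def2-SVP; a reaction energy is the difference between the separate, relaxed molecules of the two sides; the comparison is of electronic energies in the gas phase. This step's reaction energy reads -1.6 kcal/mol at B3LYP-D3(BJ)/def2-SVP and -1.2 kcal/mol at ωB97M-V/def2-TZVP; that is a shift of +0.4 kcal/mol. Over 168 counted steps of this class, shifts run from +0.2 kcal/mol to +2.8 kcal/mol in eight cases of ten, with a median of +1.7 kcal/mol; among those counted, this step lies inside that span. For a further step in this class, the class's rule gives its reaction energy at ωB97M-V/def2-TZVP as the one at B3LYP-D3(BJ)/def2-SVP plus 1.7 kcal/mol; the margin is 1.5 kcal/mol, that span's farthest reach from its median; the margin tells how well the one level can stand in for the other in this class, not how accurate either is. Applied to this step, the rule turns -1.6 kcal/mol into 0.1 kcal/mol (plus 1.7 kcal/mol), where ωB97M-V/def2-TZVP gives -1.2 kcal/mol; 1.3 kcal/mol apart, inside the margin.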